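Look at this step with me, class: `C/C(N)=[CH:2]\[C:4](=[C:3](N)N)[NH2:6]>>C/C(N)=[CH:2]\[C:3](N)(N)[C-:4]=[NH2+:6]`. The forecaster thought of the step as a carbon walking across a former double bond. You can read the change off the drawing yourself. In the reactant C3 carries two amino groups and a double bond to C4. C4 carries the amino nitrogen N6 and a single bond to C2, and C2 has a double bond to a carbon bearing a methyl group and an amino group. In the product C3-C2 is a new bond and C4-C2 is lost. C3-C4 drops to a single bond, and C4-N6 rises to a double bond. C3 now has four single bonds, and C4 is drawn with a formal negative charge beside a formal positive nitrogen.

What should such a change cost? The forecaster reasoned that the product would give up the conjugation of the chain. It reasoned that a saturated C3 and a divalent C4 would put the product far above the reactant. It argued that the amino group on C4 would ease this cost and would leave the step strongly uphill. The forecaster concluded that the transition state should be late and should look like the product. The forecaster pictured C2 bridging C3 and C4 at the saddle point. It expected C3-C2 to be still long there and C4-C2 to be stretched past a normal single bond. It judged that the barrier would have to pay for cutting the pi system, for part of the sigma bond and for creating the divalent centre.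

Now to the calculation. Before any energy, one convention: barriers are counted from the minimum at the reactant end of the path; unless something else is named they are given in electronic energy, in the gas phase, at ωB97M-V/def2-TZVP//B3LYP-D3(BJ)/def2-SVP. How far apart do the two ends of the path lie? The calculation finds a reaction energy of 37.5 kcal/mol in electronic energy between the minima at the two ends of the path at ωB97M-V/def2-TZVP//B3LYP-D3(BJ)/def2-SVP in the gas phase. And the climb to the saddle point? The climb itself comes to a 63.7 kcal/mol barrier in electronic energy above the minimum at the reactant end of the path at ωB97M-V/def2-TZVP//B3LYP-D3(BJ)/def2-SVP in the gas phase. The blind forecast of 52.0 kcal/mol for the barrier in electronic energy above the minimum at the reactant end of the path at ωB97M-V/def2-TZVP//B3LYP-D3(BJ)/def2-SVP in the gas phase came out 11.7 kcal/mol too low. Does the path pause anywhere on the way? The path has a single stage.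

Next, the geometry, beginning with the bond that forms. The optimised structure has C3-C2 at 1.71 Å at the transition state, set against C3-C2 at 1.52 Å at the product end of the path. The blind forecast of 1.85 Å for C3-C2 at the transition state came out 0.14 Å too long, which counts as a hit. What about the bond being cut? The path takes it from C4-C2 at 1.47 Å at the reactant end of the path to C4-C2 at 1.69 Å at the transition state. The forecast of 1.75 Å for C4-C2 came out 0.06 Å too long, which counts as a hit. Put the two side by side and you can say this: C3-C2 at the transition state, 1.71 Å, and C4-C2, 1.69 Å, are about the same.

Let us turn to the electrons. Charges are IAO charges and bond orders are Wiberg bond orders in the IAO basis, at B3LYP-D3(BJ)/def2-SVP. What do the three carbons carry? The charge runs from -0.06 e on C4 at the reactant end of the path to -0.24 e on C4 at the transition state. For the next carbon you read -0.26 e on C2 at the reactant end of the path and then -0.22 e on C2 at the transition state. The third carbon has 0.21 e on C3 at the reactant end of the path and then 0.26 e on C3 at the transition state.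

How far have the bonds come? The two bonds between the moving carbons show C3-C2 with a bond order of 0.62 and C4-C2 with a bond order of 0.65. The other pair in the calculation has C4-N6 with a bond order of 1.19 and C3-C4 with a bond order of 1.13. As a share of the whole change, C3-C2 has made 64% of its change in bond order, and C4-C2 has made 42% of its change in bond order. Compare the two directly: at the transition state, C4-C2 is less advanced than C3-C2. On average the two forming and breaking bonds stand at 53% of their change in bond order at the transition state. And where along the reaction does the saddle point stand? The blind forecast that the transition state would be late does not hold: the saddle point is central.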